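On the board we have `C[N-:8][N+:7]#[C:2]c1ccc(C#N)cc1.COC(=O)[C:5]#[N:3]>>COC(=O)[c:5]1[n:8](C)[n:7][c:2](-c2ccc(C#N)cc2)[n:3]1`, and the two bonds we have to make are C2-N3 and N8-C5. No drawn bond has to break outright: C2-N7 and N3-C5 stay in place as links of the new ring. Let us stay with the structures a moment and look at the neighbours. N8 carries a methyl group, C2 carries a benzene ring with a cyano group at its para position, and C5 carries the ester group. The ring that closes has five atoms, and all of the substituents we just named stay on it. The step drawn here, read from left to right, is a 1,3-dipolar cycloaddition of a nitrile imine to a cyano group. Partner A is `C[N-:8][N+:7]#[C:2]c1ccc(C#N)cc1`, which bears C2, N7 and N8, and partner B is `COC(=O)[C:5]#[N:3]`, which bears N3 and C5.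

That leaves us with some questions for the board. How long are the new bonds at the saddle point? Which partner gives electrons to the other? And what does it cost to bend each partner into shape?

We go to the saddle point, which has a single imaginary frequency of 294i cm-1. The optimised structure there has C2-N3 at 2.17 Å and N8-C5 at 2.26 Å at the transition state. Against these distances we put a C2-N3 distance of 1.36 Å at the product end of the path and an N8-C5 distance of 1.37 Å.

We need a scale for progress now: by bond order is meant the Wiberg bond order in the IAO basis, by charge the IAO charge, at B3LYP-D3(BJ)/def2-SVP. On that scale the saddle point has a C2-N3 bond order of 0.25 at the transition state and an N8-C5 bond order of 0.21. C2-N3 has covered 19% of the way to its product bond order, and N8-C5 has covered 17% of the way to its product bond order. C2-N3 and N8-C5 are about equally far along at the transition state. The saddle point is early, and along the path the bonds change in one stage.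

Now the electrons. In the calculation, partner A has given up 0.13 e of charge at the transition state, and partner B has taken up 0.13 e of charge at the transition state. Two pairings of frontier orbitals are open between the partners, and the gap from the HOMO of partner B to the LUMO of partner A at B3LYP-D3(BJ)/def2-SVP, 6.7 eV, is larger than the gap from the HOMO of partner A to the LUMO of partner B at B3LYP-D3(BJ)/def2-SVP, 3.7 eV.

We turn to energies next. Here the level is M06-2X/def2-TZVP//B3LYP-D3(BJ)/def2-SVP in the gas phase, energies are told in electronic energy and a barrier is measured from the complex of the two partners, save where something else is named. What does the bending cost each partner? The electronic distortion energy of partner A at B3LYP-D3(BJ)/def2-SVP in the gas phase, 13.1 kcal/mol, is larger than that of partner B, 2.8 kcal/mol. The contact between the two bent partners brings an electronic interaction energy of -18.5 kcal/mol between the two distorted partners at the transition state at B3LYP-D3(BJ)/def2-SVP in the gas phase.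

How high is the climb, then? The calculation arrives at a barrier that comes to 10.3 kcal/mol in electronic energy above the complex of the two partners at M06-2X/def2-TZVP//B3LYP-D3(BJ)/def2-SVP in the gas phase. And where does the step end? The step closes with a reaction energy of -87.7 kcal/mol in electronic energy between the minima at the two ends of the path at M06-2X/def2-TZVP//B3LYP-D3(BJ)/def2-SVP in the gas phase.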